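`O=c1o[c:2](C(F)(F)F)[cH:9][cH:7][cH:3]1.CS[C:4]#[CH:5]>>CS[C:4]1=[CH:5][C@@:2]2(C(F)(F)F)OC(=O)[C@@H:3]1[CH:7]=[CH:9]2`

`CO[c:2]1[cH:9][cH:7][cH:3]c(=O)[o:8]1.CS[C:4]#[CH:5]>>CO[C@:2]12[CH:9]=[CH:7][C@H:3](C(=O)[O:8]1)[C:4](SC)=[CH:5]2`

As drawn, from left to right, either reaction is a Diels-Alder reaction of a 2-pyrone with an alkyne.

Same in both members: the alkyne partner and the pyrone frame. The alkyne has the triple bond C4-C5, with a methylthio group on C4 and a hydrogen on C5. The pyrone is a six-membered ring of five carbons and one oxygen, with a carbonyl group on a carbon next to that oxygen. Going round from the carbonyl carbon: ring oxygen, C2, C9, C7, C3, then back to the carbonyl carbon.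

Bonds, for both members at once: C3-C4 forms and C2-C5 forms. No bond breaks as drawn. C3-C7 and C9-C2 drop to a single bond, C7-C9 rises to a double bond, and C4-C5 stands as a double bond in the product.

The one change is the group on C2. The trifluoromethyl member has a trifluoromethyl group there, attached through its carbon; the methoxy member has a methoxy group, attached through its oxygen. Note for later: C2 gains a bond, so the group sits directly on a reacting atom. C3, the other ring atom that gains a bond, carries a hydrogen in both members.

Each product is a bridged bicycle with C2 and C3 as bridgeheads, linked by three two-atom bridges: C7-C9 with its double bond, C4-C5 with its double bond and the methylthio group on C4, and the ring oxygen with the carbonyl carbon.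

The energies at both levels rest on the geometries optimised at B3LYP-D3(BJ)/def2-SVP; the numbers compared are electronic energies in the gas phase; for either member a barrier is the height above the separated molecules; no lower barrier is named where the two lie within 1.0 kcal/mol.

For the trifluoromethyl member the barrier at B3LYP-D3(BJ)/def2-SVP is 14.4 kcal/mol, for the methoxy member it is 18.1 kcal/mol; the trifluoromethyl member's is the lower by 3.7 kcal/mol.

At B3LYP-D3(BJ)/def2-TZVP one finds a barrier of 17.8 kcal/mol for the trifluoromethyl member and of 21.5 kcal/mol for the methoxy member: the two lie 3.7 kcal/mol apart, and the trifluoromethyl member has the lower barrier.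

Between B3LYP-D3(BJ)/def2-SVP and B3LYP-D3(BJ)/def2-TZVP the two barriers move by +3.4 kcal/mol (the trifluoromethyl member) and +3.4 kcal/mol (the methoxy member): taken as the methoxy member's barrier less the trifluoromethyl member's, the gap is +3.7 kcal/mol before the change and after, no move to the tenth.

Taking the counted pairs of the class together, 533 pairs of 315 reactions, a single barrier moves by a median of 3.7 kcal/mol, the gap of a pair by a median of 0.5 kcal/mol, signs left aside; eight of ten gaps keep within 1.0 kcal/mol; of the 344 pairs whose gap is called at B3LYP-D3(BJ)/def2-SVP, the order is kept at B3LYP-D3(BJ)/def2-TZVP by 296, turned round by none and too close to call for 48; this pair is among those counted.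

When a further pair of the class is taken up, the gap at B3LYP-D3(BJ)/def2-SVP stands for the gap at B3LYP-D3(BJ)/def2-TZVP, give or take 1.0 kcal/mol in eight cases of ten; a single barrier is another matter: its median move, 3.7 kcal/mol, is at least twice the gap's, 0.5 kcal/mol; the 1.0 kcal/mol comes from the spread of the gaps' moves and holds nothing of the error of either level.

Here the gap moves by 0.0 kcal/mol and so lies within the 1.0 kcal/mol that eight of ten keep; the pair's order holds: the trifluoromethyl member has the lower barrier at B3LYP-D3(BJ)/def2-SVP and at B3LYP-D3(BJ)/def2-TZVP.

How often such an estimate holds was counted on some computed cases of the class; for further cases it may hold less often.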